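Student: In `C[SiH:9](C)[CH2:1]/[CH:8]=[CH:7]/C1OCCO1>>C[SiH:9](C)[C@H:7](C1OCCO1)[CH:8]=[CH2:1]`, which bonds have to be made and broken, and what surrounds the atoms that carry them?

Tutor: Si9-C7 has to be made, and Si9-C1 has to be broken. As drawn, from left to right, this step is a 1,3-silyl shift of an allylsilane. On the reactant side, Si9 carries two methyl groups and one hydrogen, and its fourth bond runs to C1, a methylene carbon. C1 is joined to C8, and C8 and C7 share a double bond, drawn trans, with one hydrogen on each of the two carbons. C7 also carries a dioxolane ring, attached through the ring carbon that stands between the two oxygens and bears one hydrogen. That ring has five members, two oxygens and three carbons. On the product side, the silyl group stands on C7, whose four partners are Si9, C8, one hydrogen and the ring carbon. C7 is a stereocentre there, drawn with one defined configuration. C1-C8 rises to a double bond, and C8-C7 drops to a single bond. C1 is now the methylene end of a vinyl group, and that vinyl group hangs on C7 through C8.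

The comparison is of electronic energies in the gas phase; reaction energies are differences between the reactant and the product, each at its lowest located minimum; only the level of the energy changes: the geometries are those of B3LYP-D3(BJ)/def2-SVP. For this step the calculation gives a reaction energy of 1.9 kcal/mol at B3LYP/def2-SVP and of -0.2 kcal/mol at B3LYP-D3(BJ)/def2-SVP: the reaction energy shifts by -2.1 kcal/mol; the reaction energy's sign turns between the two levels. For this class (227 counted steps), shifts run from -2.8 kcal/mol to -0.7 kcal/mol in eight cases of ten, with a median of -2.0 kcal/mol; among those counted, this step lies inside that span. For a further step in this class, take 2.0 kcal/mol off the value at B3LYP/def2-SVP, and the result estimates its reaction energy at B3LYP-D3(BJ)/def2-SVP, give or take 1.3 kcal/mol, as far as that span reaches from the median; what the margin covers is the shift's spread among the counted steps, not the error of either level. For this step the rule yields 1.9 kcal/mol less 2.0 kcal/mol, that is -0.1 kcal/mol; at B3LYP-D3(BJ)/def2-SVP the calculation gives -0.2 kcal/mol, a gap of 0.1 kcal/mol, inside the margin.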